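Groups first, straight off the drawing: `COC/[C:10](=[CH:8]/[CH-:4][N+:2](C)=[CH2:5])[CH3:1]>>COC[C:10](/[CH:8]=[CH:4]\[N:2](C)[CH3:5])=[CH2:1]`. C1 is a methyl carbon on C10, and C10 also bears a methoxymethyl group and is double-bonded to C8. C8 bears one hydrogen and is bonded to C4, which bears one hydrogen and the formal negative charge. C4 is bonded to N2, and N2 carries the formal positive charge, a methyl group, and the methylene carbon C5 through a double bond. The step drawn here, read from left to right, is a [1,6] shift of hydrogen from a methyl group, cis to the dipole on the far carbon of the vinyl group, to the methylene end of a vinyl azomethine ylide, giving an N-methyl-1-aminodiene. H1 is the hydrogen that moves: the H1-C1 bond breaks and the H1-C5 bond forms in the same step. The two carbons are linked through the chain C1, C10, C8, C4, N2, C5. Along that chain, C1-C10 rises to a double bond, C10-C8 drops to a single bond, C8-C4 rises to a double bond, and N2-C5 drops to a single bond. The product carries no formal charge: C1 ends as a terminal methylene, and C5 as a methyl group on N2, which now bears two of them. Counted from the reactant at its lowest located minimum: electronic energies, gas phase, geometries from B3LYP-D3(BJ)/def2-SVP throughout. 8.3 kcal/mol at B3LYP-D3(BJ)/def2-SVP, 10.5 kcal/mol at B3LYP-D3(BJ)/def2-TZVP: this step's barrier moves by +2.2 kcal/mol between the two. In its class 127 steps are computed alike, median move +2.2 kcal/mol; eight of ten are found in the span from +1.8 kcal/mol to +2.5 kcal/mol: this step lies inside that span. Take the barrier at B3LYP-D3(BJ)/def2-SVP of a next step computed alike and add the median of its class; the barrier at B3LYP-D3(BJ)/def2-TZVP should lie within 0.4 kcal/mol of that: in eight of ten cases or more a counted step stayed within the allowance. With no median added, this step's two barriers, 8.3 kcal/mol and 10.5 kcal/mol, are 2.2 kcal/mol apart; counting the median in, the sum is 10.5 kcal/mol, the distance 0.0 kcal/mol: within the allowance. None of the 127 steps counted is this step.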